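`C[c:3]1o[c:8](=O)[n:9](C)[c:4]1O`

Both reactants are five-membered rings in which C3 carries a methyl group and a ring oxygen, C4 carries a hydroxyl group, C8 is a carbonyl carbon held between the ring oxygen and N9, and N9 sits between C8 and C4. The methyl member is `Cc1oc(=O)n(C)c1O`, drawn with labels as `C[c:3]1o[c:8](=O)[n:9](C)[c:4]1O>>C[C:3]1(/[C:4](O)=[N:9]/C)O[C:8]1=O`; the hydrogen member is `C[c:3]1o[c:8](=O)[nH:9][c:4]1O`. The one thing changed is the group on N9, a methyl group or a hydrogen.

Read off the drawings, C8-C3 forms and N9-C8 breaks. The product holds a three-membered ring of C3, C8 and the oxygen between them, and N9 is left as an imine nitrogen on C4. The four reacting atoms C3, C4, N9 and C8 make up a ring of four at the transition state. The varied group therefore sits directly on an atom whose bond to C8 is given up.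

What does that group do to the height of the barrier? What does it do to the two bonds at the saddle point? A word on conventions: unless something else is named, an energy here is an electronic energy at B3LYP-D3/TZVP in the gas phase, and a barrier is counted from the reactant as the data set optimised it on its own. The energies are the RGD1 data set's own, at B3LYP-D3/TZVP; the set assigned each saddle point to its reaction with a trained classifier and reports no path followed from any of them at a DFT level; bond orders and charges are ours, at B3LYP-D3(BJ)/def2-SVP on the data set's geometries.

For the climb, the calculation gives that going from the hydrogen member to the methyl member raises the barrier in electronic energy at B3LYP-D3/TZVP in the gas phase (above the reactant as the data set optimised it on its own) by 2.7 kcal/mol, from 68.1 kcal/mol to 70.8 kcal/mol.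

The group stands on N9. The bond to ask about next is N9-C8. By the calculation, N9-C8 at the transition state of the hydrogen member, 1.96 Å, is longer than that bond at the transition state of the methyl member, 1.87 Å. How far has its bond order changed? Here by bond order is meant the Wiberg bond order in the IAO basis, at B3LYP-D3(BJ)/def2-SVP on the data set's geometries. On that scale, the share of its change in bond order that N9-C8 has made at the transition state of the hydrogen member, 65%, is larger than that at the transition state of the methyl member, 59%.

Next comes the new bond to C3, one atom removed from the varied group. The calculation finds that C8-C3 at the transition state of the methyl member, 1.76 Å, is shorter than that bond at the transition state of the hydrogen member, 1.81 Å. As for its share, C8-C3 stands at 47% of its change in bond order at the transition state of the methyl member, and C8-C3 stands at 42% of its change in bond order at the transition state of the hydrogen member. Within one member the two bonds can be set side by side: at the transition state of the hydrogen member, C8-C3 is less advanced than N9-C8. On where the saddle point stands between reactant and product, the calculation has it that the transition state is central in both members.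

The product side is the remaining thing to look at, and the calculation gives that the reaction energy in electronic energy at B3LYP-D3/TZVP in the gas phase (between the molecules of the two sides, each as the data set optimised it on its own) for the methyl member, 28.4 kcal/mol, is higher than that for the hydrogen member, 23.4 kcal/mol.

Which N9-C8 distance at the transition state goes with which barrier in this pair?

In this pair the lower barrier in electronic energy at B3LYP-D3/TZVP in the gas phase goes with the longer N9-C8 distance at the transition state.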